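In `Fc1ccccc1[C:7](=[CH:9]/[CH:4]=[CH2:10])/[CH:1]=[CH:8]\[CH3:5]>>Fc1ccccc1[C:7](/[CH:9]=[CH:4]\[CH3:10])=[CH:1]/[CH:8]=[CH2:5]`, which bonds have to be made and which have to be broken?

H5-C10 has to be made and H5-C5 has to be broken, and these are the only two bonds that appear or vanish.

The step drawn here, read from left to right, is a [1,7]-sigmatropic hydrogen shift.

Let us read the reactant slowly. It is an open chain of seven carbons, running C5, C8, C1, C7, C9, C4, C10. Three double bonds stand in this chain as drawn: between C8 and C1, between C7 and C9, and between C4 and C10. They alternate with the single bonds C5-C8, C1-C7 and C9-C4.

One end of the chain, C5, is a methyl group, and H5 is one of its three hydrogens. The other end, C10, is a methylene end with two hydrogens of its own. C8, C1, C9 and C4 each bear one hydrogen.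

C7, the middle carbon of the chain, bears no hydrogen. It carries a benzene ring with a fluorine on the ring carbon next to the point of attachment, and no bond of that ring changes. As drawn, C7 and C5 are cis across the double bond between C1 and C8, and C1 and C4 are cis across the double bond between C7 and C9.

Every carbon-carbon bond of the chain changes too. C5-C8 rises to a double bond, C1-C7 rises to a double bond, and C9-C4 rises to a double bond. C8-C1 drops to a single bond, C7-C9 drops to a single bond, and C4-C10 drops to a single bond.

New in the product are a methyl group at C10, which now bears the former H5, and a methylene end at C5. Apart from the labels, the product is the same compound as the reactant, `C=C/C=C(\C=C/C)c1ccccc1F`.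

Counted from the reactant at its lowest located minimum; in this class one molecule passes through the saddle point; all at B3LYP-D3(BJ)/def2-SVP, geometries and harmonic frequencies too, as an ideal gas at 298.15 K and 1 atm.

A Gibbs free energy of activation adds to the electronic barrier the changes in zero-point energy, thermal enthalpy and, times minus the temperature, entropy.

This reaction's barrier: 21.2 kcal/mol in electronic energy, 20.5 kcal/mol in free energy; the correction is -0.7 kcal/mol.

In the 333 reactions counted for this class the median correction is -0.6 kcal/mol, four in five from -1.4 kcal/mol to 0.0 kcal/mol; here it lies inside that range.

What to try on a further reaction of the class: take off 0.6 kcal/mol, allow a margin of 0.8 kcal/mol; at least four cases in five stayed inside that.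

Here: 20.6 kcal/mol with the median correction, 20.5 kcal/mol by the calculation: 0.1 kcal/mol apart, inside the margin.

How often such an estimate holds was counted on some computed cases of the class; for further cases it may hold less often.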